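On seeing the structures, the forecaster thought of a formyl group handed over from a nitrogen to a carbon. The reactant is `N[N:4]([CH:2]=O)/[C:9](O)=[CH:5]/N` and the product is `N/[N:4]=[C:9](\O)[CH:5](N)[CH:2]=O`. In the reactant the formyl carbon C2 is bonded to N4, N4 is bonded to C9, and C9 is drawn with a double bond to C5. In the product C2 is bonded to C5, and the double bond is drawn from C9 to N4. Between the two pictures C2-N4 breaks and C5-C2 forms. C5-C9 drops to a single bond, and C9-N4 rises to a double bond. The four reacting atoms C2, N4, C9 and C5 make up a ring of four atoms at the transition state.

The forecaster reasoned that C5 would act as a nucleophile toward C2, pushed by its own amino group and by the hydroxyl group on C9, but it was mistaken about that amino group, which pushes π density toward C9 instead. It thought that the carbonyl oxygen of the formyl group would take up electron density while C2-N4 loosened. The forecaster pictured C2 held between N4 and C5 in the small ring, and it expected both partial bonds to be stretched beyond a normal single bond. The tight ring was expected to make the shift costly, and the forecaster thought that the push it ascribed to the amino and hydroxyl groups and the pull of the carbonyl group would take only some of that cost away. The forecaster judged the two sides to be close in stability, so it expected neither bond change to be the further one by any wide margin. The breaking bond should, in the forecaster's view, be a little more advanced than the forming one, and the forming bond was expected to be only slightly the longer of the two. The guess for the position of the transition state was central.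

Now to what the calculation gives for the geometry. The saddle point shows 1.59 Å for C2-N4 and 1.89 Å for C5-C2 at the transition state. For what follows, bond orders are Wiberg bond orders in the IAO basis and charges are IAO charges, at B3LYP-D3(BJ)/def2-SVP on the data set's geometries. At the saddle point the calculation gives a C2-N4 bond order of 0.72 at the transition state and a C5-C2 bond order of 0.55. The two bonds of the frame that holds the migrating carbon come out with a C5-C9 bond order of 1.13 and a C9-N4 bond order of 1.46. On how far each of the two main bonds has changed: C2-N4 stands at 39% of its change in bond order, and C5-C2 stands at 56% of its change in bond order. On these two bonds side by side: C5-C2 is further along than C2-N4 at the transition state. The forecaster's guess that the breaking bond would be a little more advanced does not hold. On both at once: on average the two forming and breaking bonds stand at 47% of their change in bond order at the transition state. The charges in the ring show C2 with a charge of 0.23 e, C5 with a charge of -0.18 e and N4 with a charge of -0.08 e.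

The next question is how high the saddle point stands. A word on conventions: energies are given in electronic energy at B3LYP-D3/TZVP in the gas phase, unless something else is named, and a barrier is counted from the reactant as the data set optimised it on its own. The saddle point and the energies, at B3LYP-D3/TZVP, come from the RGD1 data set, which assigned the saddle point to this reaction with a trained classifier and reports no path followed from it at a DFT level; ours, on the data set's geometries, are the bond orders and charges, at B3LYP-D3(BJ)/def2-SVP. The data set lists this step in the opposite direction: the side told here as the reactant is the one that it lists as the product, and the barrier told here is counted from the data set's own energies of the saddle point and of that side. For the formyl shift the calculation gives a barrier in electronic energy at B3LYP-D3/TZVP in the gas phase (above the reactant as the data set optimised it on its own) that comes to 42.9 kcal/mol. Between the two sides it gives a reaction energy of -0.8 kcal/mol in electronic energy at B3LYP-D3/TZVP in the gas phase (between the molecules of the two sides, each as the data set optimised it on its own). For the way back it gives a reverse barrier in electronic energy at B3LYP-D3/TZVP in the gas phase (above the product as the data set optimised it on its own) that comes to 43.6 kcal/mol.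

What remains is the forecast, item by item. On the barrier: the blind forecast of 38.0 kcal/mol for the barrier in electronic energy at B3LYP-D3/TZVP in the gas phase (above the reactant as the data set optimised it on its own) lies 4.9 kcal/mol under the calculated value. On the breaking bond: the blind forecast of 1.95 Å for C2-N4 at the transition state is 0.36 Å longer than the calculated value. On the forming bond: the forecast of 2.05 Å for C5-C2 is 0.16 Å longer than the calculated value. On the position of the transition state: the blind forecast that the transition state would be central holds: the saddle point is central.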